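Groups first, on the step as drawn: `CS(=O)(=O)/[CH:7]=[CH:3]/[CH:6]=[CH2:5].C/[CH:4]=[CH:1]\[N+](=O)[O-]>>CS(=O)(=O)[C@@H:7]1[CH:3]=[CH:6][CH2:5][C@@H:4](C)[C@H:1]1[N+](=O)[O-]`. C7 carries the methylsulfonyl group and is one end of the chain C7, C3, C6, C5. C5 is the methylene end of that chain. In the other molecule, C1 carries the nitro group and C4 carries the methyl group. Two bonds form, C5-C4 and C7-C1, and the product has a six-membered ring. C6-C3 rises to a double bond. C5-C6, C3-C7 and C4-C1 each drop to a single bond.

As drawn, from left to right, this step is a Diels-Alder reaction.

The saddle point is exo, and its reacting atoms form a ring of six atoms. It and the minima on both sides were optimised at B3LYP-D3(BJ)/def2-SVP, and each other level here is a single point on those geometries. How high is the barrier at the geometry's own level? What does each single point give, and how far does each sit from that value?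

The setting, unless another is named: electronic energy, B3LYP-D3(BJ)/def2-SVP, the gas phase, with a barrier measured from the separated molecules. On this footing the calculation puts the step at a barrier of 10.5 kcal/mol at B3LYP-D3(BJ)/def2-SVP in the gas phase, in electronic energy, above the separated molecules.

Two of the single points differ from the geometry's own level in the basis set alone. One of them comes to a barrier of 11.1 kcal/mol at B3LYP-D3(BJ)/6-31G(d)//B3LYP-D3(BJ)/def2-SVP in the gas phase, in electronic energy, above the separated molecules. Its partner comes to a barrier of 16.9 kcal/mol at B3LYP-D3(BJ)/def2-TZVP//B3LYP-D3(BJ)/def2-SVP in the gas phase, in electronic energy, above the separated molecules. The remaining two use another functional, with two basis sets. Here the step stands at a barrier of 14.8 kcal/mol at M06-2X/6-31G(d)//B3LYP-D3(BJ)/def2-SVP in the gas phase, in electronic energy, above the separated molecules. The last single point yields a barrier of 16.4 kcal/mol at M06-2X/6-311+G(d,p)//B3LYP-D3(BJ)/def2-SVP in the gas phase, in electronic energy, above the separated molecules.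

Now the reaction energies, with the levels in the same order. The geometry's own level gives a reaction energy of -51.8 kcal/mol at B3LYP-D3(BJ)/def2-SVP in the gas phase, in electronic energy, between the separate, relaxed molecules of the two sides. Next comes a reaction energy of -48.5 kcal/mol at B3LYP-D3(BJ)/6-31G(d)//B3LYP-D3(BJ)/def2-SVP in the gas phase, in electronic energy, between the separate, relaxed molecules of the two sides. The following entry is a reaction energy of -40.0 kcal/mol at B3LYP-D3(BJ)/def2-TZVP//B3LYP-D3(BJ)/def2-SVP in the gas phase, in electronic energy, between the separate, relaxed molecules of the two sides. Then there is a reaction energy of -54.1 kcal/mol at M06-2X/6-31G(d)//B3LYP-D3(BJ)/def2-SVP in the gas phase, in electronic energy, between the separate, relaxed molecules of the two sides. The set closes with a reaction energy of -51.2 kcal/mol at M06-2X/6-311+G(d,p)//B3LYP-D3(BJ)/def2-SVP in the gas phase, in electronic energy, between the separate, relaxed molecules of the two sides.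

Back to the barrier, for the shifts against the geometry's own level. Going from B3LYP-D3(BJ)/def2-SVP to B3LYP-D3(BJ)/6-31G(d)//B3LYP-D3(BJ)/def2-SVP, in electronic energy in the gas phase, moves the barrier, counted from the separated molecules, by 0.6 kcal/mol: the two values count as about the same. Taking the second basis set, going from B3LYP-D3(BJ)/def2-SVP to B3LYP-D3(BJ)/def2-TZVP//B3LYP-D3(BJ)/def2-SVP, in electronic energy in the gas phase, raises the barrier, counted from the separated molecules, by 6.4 kcal/mol. On to the other functional: going from B3LYP-D3(BJ)/def2-SVP to M06-2X/6-31G(d)//B3LYP-D3(BJ)/def2-SVP, in electronic energy in the gas phase, raises the barrier, counted from the separated molecules, by 4.3 kcal/mol. Finally, going from B3LYP-D3(BJ)/def2-SVP to M06-2X/6-311+G(d,p)//B3LYP-D3(BJ)/def2-SVP, in electronic energy in the gas phase, raises the barrier, counted from the separated molecules, by 5.9 kcal/mol.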